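Start with the groups as drawn in `COc1ccccc1[C:4]1=[CH:8][C@@H:5]([SiH3:7])[CH:3]=[CH:1]1>>COc1ccccc1[C:4]1=[CH:1][C@H:3]([SiH3:7])[CH:5]=[CH:8]1`. The silyl group Si7, with its three hydrogens, sits on C5, the one saturated carbon of a ring of five carbons, and C5 also bears a hydrogen. The ring neighbours of C5 are C8 and C3, each bearing one hydrogen and each in a ring double bond: C8 to C4, C3 to C1. C1 bears one hydrogen too. C4 bears the only other substituent, a phenyl ring with a methoxy group ortho to the bond to C4. C4 stands two bonds from C5 through C8, and two bonds from C3 through C1.

The step drawn here, read from left to right, is a [1,5]-sigmatropic shift of a silyl group around a cyclopentadiene ring.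

At silicon, Si7-C5 breaks and Si7-C3 forms, and C3 is the direct ring neighbour of C5. Inside the ring, C5-C8 rises to a double bond and C1-C4 rises to a double bond. C3-C1 drops to a single bond and C4-C8 drops to a single bond. No ring bond breaks, and the methoxyphenyl group and the three hydrogens on silicon stay as drawn.

In the product, C3 is the saturated carbon and bears Si7 and a hydrogen, the new ring double bonds are C5-C8 and C1-C4, and C4 is now double-bonded to C1. The plain strings of the two molecules differ in the stereo mark alone, so the product is the mirror image of the reactant.

Both barriers are electronic energies in the gas phase, counted from the reactant at its lowest located minimum, on geometries from B3LYP-D3(BJ)/def2-SVP. At B3LYP/def2-SVP this step's barrier is 15.2 kcal/mol, at B3LYP-D3(BJ)/def2-SVP 14.8 kcal/mol: a move by -0.4 kcal/mol. That move has a median of -0.4 kcal/mol in its class (212 steps computed alike) and runs from -1.1 kcal/mol to +0.4 kcal/mol in eight of ten: this step lies inside that span. The class's median move, -0.4 kcal/mol, is small: what counts on a next step of this class computed alike is the allowance: the barrier at B3LYP/def2-SVP with the median added came within 0.8 kcal/mol of the barrier at B3LYP-D3(BJ)/def2-SVP in eight of ten or more of these steps. For this step too the sum came within the allowance: 14.8 kcal/mol, 0.0 kcal/mol from its barrier at B3LYP-D3(BJ)/def2-SVP.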